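`O=[N+]([O-])c1cccc(/[N:5]=[CH:2]/[CH:9]=[N+:6]=[N-:4])c1`

Start with the bonds. N5-N4 has to form, and that is the one new bond in the drawing; no bond has to be broken. The reaction as drawn: `O=[N+]([O-])c1cccc(/[N:5]=[CH:2]/[CH:9]=[N+:6]=[N-:4])c1>>O=[N+]([O-])c1cccc(-[n:5]2[n:4][n:6][cH:9][cH:2]2)c1`. The step drawn here, read from left to right, is a ring closure of an alpha-diazoimine to a 1,2,3-triazole.

Reading the left side atom by atom: the nitrophenyl ring carries N5, N5 is double-bonded to C2, C2 is joined by a single bond to C9, C9 is double-bonded to N6, and N6 is double-bonded to N4, the terminal atom. N6 carries a formal plus charge and N4 a formal minus charge. C2 and C9 each hold one hydrogen. N5 and N4 have no bond between them on the left: they are the two ends of an open chain of five atoms, N5, C2, C9, N6, N4. The nitro group and N5 stand meta to each other on the benzene ring, and the nitro group is drawn alike on both sides of the arrow.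

On the right the chain has closed on itself: N5 is joined to N4 as well as to C2, and it still bears the nitrophenyl ring. The product has a five-membered ring with three nitrogens and two carbons, drawn with no formal charge on any ring atom. N5-C2, C2-C9 and N6-N4 are connections on both sides of the arrow, and on the right they are bonds of that ring.

Now the path, and the conventions for reading it. By bond order is meant the Wiberg bond order in the IAO basis, by charge the IAO charge. Unless something else is named, an energy here is an electronic energy at B3LYP-D3(BJ)/def2-SVP in the gas phase, and a barrier is counted from the minimum at the reactant end of the path.

The bond to watch is N5-N4, between the two ends of the open chain. 2% into the stretch of the path in which the bonds change, the electronic energy at B3LYP-D3(BJ)/def2-SVP in the gas phase stands at 6.0 kcal/mol above the minimum at the reactant end of the path; N5-N4 is 2.61 Å long (bond order 0.13).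

Where does the transition state lie? The transition state lies at 33% of the stretch of the path in which the bonds change.

How high is that transition state? The climb to it comes out as a barrier of 7.8 kcal/mol in electronic energy above the minimum at the reactant end of the path at B3LYP-D3(BJ)/def2-SVP in the gas phase. Beside it stands a barrier of 10.0 kcal/mol in electronic energy above the minimum at the reactant end of the path at ωB97M-V/def2-TZVP//B3LYP-D3(BJ)/def2-SVP in the gas phase.

How far has the bond change come at the transition state? Judged by how far the bond change has come at the transition state, 23% (under 40% early, over 60% late), the transition state is early; the per cent of the stretch says where it lies on the way, which is another measure. Along the path the bonds change in one stage.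

N5 and N4 are the atoms to read again. 50% into the stretch of the path in which the bonds change, the electronic energy at B3LYP-D3(BJ)/def2-SVP in the gas phase stands at 7.1 kcal/mol above the minimum at the reactant end of the path; N5-N4 is 2.04 Å long (bond order 0.48).

The point at 50% of that stretch is not the path's end: its energy stands 23.5 kcal/mol above the minimum at the product end of the path. The step has a reaction energy in electronic energy between the minima at the two ends of the path at B3LYP-D3(BJ)/def2-SVP in the gas phase that comes to -16.4 kcal/mol.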